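`[CH:2]#[N+:3][NH-:6].CC(=O)OC[C:9]1=[CH:4]CCCC1`

We change one thing on the board: the group on C9. The acetoxymethyl member has the alkene `CC(=O)OC[C:9]1=[CH:4]CCCC1`, and the methoxycarbonyloxy member has `COC(=O)O[C:9]1=[CH:4]CCCC1`. In the acetoxymethyl member a methylene carbon stands between C9 and the oxygen of the group; in the methoxycarbonyloxy member that oxygen sits directly on C9. The ring and the double bond C9-C4 are the same in both, and the other molecule in both cases is `[CH:2]#[N+:3][NH-:6]`. Drawn out, the acetoxymethyl reaction is `[CH:2]#[N+:3][NH-:6].CC(=O)OC[C:9]1=[CH:4]CCCC1>>CC(=O)OC[C@@:9]12CCCC[C@@H:4]1[NH:6][N:3]=[CH:2]2`, and the methoxycarbonyloxy reaction is `[CH:2]#[N+:3][NH-:6].COC(=O)O[C:9]1=[CH:4]CCCC1>>COC(=O)O[C@:9]12CCCC[C@H:4]1[NH:6][N:3]=[CH:2]2`.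

Reading these, C2-C9 forms, N6-C4 forms, C9-C4 drops to a single bond, and a ring of five atoms closes onto the ring of six. C2-N3 is drawn triple on the left and double on the right. So our group sits on an atom that gains a bond. What does this one swap do to the barrier? And what does it do at the transition state, at the two new bonds and at the end of the step?

Before we write any energy down: energies are given in electronic energy at ωB97M-V/def2-TZVP//B3LYP-D3(BJ)/def2-SVP in the gas phase and a barrier is counted from the separated molecules, unless something else is named. Now the barrier: from the acetoxymethyl member to the methoxycarbonyloxy member the barrier in electronic energy above the separated molecules at ωB97M-V/def2-TZVP//B3LYP-D3(BJ)/def2-SVP in the gas phase goes up by 1.1 kcal/mol, from 10.1 kcal/mol to 11.2 kcal/mol.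

We look at the two transition states side by side. The bond orders are of Wiberg's kind, in the IAO basis, at B3LYP-D3(BJ)/def2-SVP. The group stands on C9. The bond to ask about next is C2-C9, and then N6-C4. How far have they come? The two members are about the same in the mean share of their change in bond order that the two forming bonds have made, the share of its change in bond order that C2-C9 has made and the share of its change in bond order that N6-C4 has made, all at the transition state. For the methoxycarbonyloxy member alone, at the transition state of the methoxycarbonyloxy member, C2-C9 and N6-C4 are about equally far along.

How evenly do the two bonds change in each member? The synchronicity at the transition state of the methoxycarbonyloxy member, 0.97, is larger than that at the transition state of the acetoxymethyl member, 0.88. And where along the path does each saddle point sit? The transition state is early in both members.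

Where does each step end? The reaction energy in electronic energy between the separate, relaxed molecules of the two sides at ωB97M-V/def2-TZVP//B3LYP-D3(BJ)/def2-SVP in the gas phase for the acetoxymethyl member, -67.2 kcal/mol, and that for the methoxycarbonyloxy member, -68.1 kcal/mol, are about the same.

One pair of barriers remains for the board: the barrier in electronic energy above the separated molecules at B3LYP-D3(BJ)/def2-SVP in the gas phase for the acetoxymethyl member, 5.9 kcal/mol, and that for the methoxycarbonyloxy member, 6.7 kcal/mol, are about the same.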